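Bonds to make and break in `C/[CH:6]=[S+:8]/[O-:7].CC(C)C(=O)[CH:3]=[CH2:9]>>CC(C)C(=O)[C@H:3]1[C@@H:6](C)[S:8][O:7][CH2:9]1`: C6-C3 and O7-C9 are the two bonds that form, C6-S8 drops to a single bond, C3-C9 drops to a single bond, and no bond breaks outright. As drawn, from left to right, this step is a 1,3-dipolar cycloaddition of a sulfine (a thiocarbonyl oxide) to an alkene.

Start with the sulfine, `C/[CH:6]=[S+:8]/[O-:7]`. Its three reacting atoms run C6, S8, O7. C6 carries one methyl group and one hydrogen and is double-bonded to S8. S8 has the formal positive charge. O7 is bonded to S8 alone and has the formal negative charge.

The other reactant, `[CH2:9]=[CH:3]C(=O)C(C)C`, is a vinyl ketone, and its reacting atoms are the two alkene carbons, C3 and C9. C9 is the methylene end: two hydrogens and no other group. C3 is the inner alkene carbon: it has one hydrogen and is bonded directly to the carbonyl carbon of the ketone. That carbonyl carbon carries an isopropyl group on its other side.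

Now the connections, as drawn. The methyl-bearing C6 goes onto the ketone-bearing C3, and O7 goes onto the methylene carbon C9. The product is `CC(C)C(=O)[C@@H:3]1[CH2:9][O:7][S:8][C@@H:6]1C`. Walking around its ring gives C3, C6, S8, O7, C9 and back to C3: five atoms, with sulfur and oxygen as neighbours. S8-O7 is drawn as a single bond on both sides, and the product has no formal charges. The methyl group stays on C6 and the ketone group stays on C3, so these two groups stand on adjacent ring carbons. Both C3 and C6 are stereocentres as drawn, each with one hydrogen. C9 is now the ring methylene, bonded to O7 and C3.

At the saddle point the reacting atoms form a ring of five atoms, and the shape is endo, with the ketone's carbonyl group s-trans to the reacting C3-C9 double bond.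

Counted from the complex of the two partners, the energies are electronic, at B3LYP-D3(BJ)/def2-SVP in the gas phase; how far a bond has come is measured by the share made of its change in Wiberg bond order from end to end of the path. 13.2 kcal/mol is the barrier, -28.7 kcal/mol the reaction energy. At the saddle point C6-C3 measures 2.35 Å (bond order 0.31) and O7-C9 measures 1.95 Å (bond order 0.45). At the saddle point the two forming bonds have come 39% of their way on the mean; its class, 299 steps computed alike, has a median of 37%, with eight of ten from 33% to 39%: this step lies at the upper edge of that span, within a point of its end. Cut in two at their median reaction energy, -30.6 kcal/mol, these steps part so: the more downhill half has its saddle points at a median of 36%, the other half at 38%: in this class the bonds have come less far at the saddle points of the more downhill steps; this step is of the less downhill half. Over 87 classes computed alike the classes' saddle points lie at a median of 27% in the most downhill third of the classes, by their median reaction energies (-107.9 kcal/mol to -31.5 kcal/mol), of 39% in the middle third and of 51% in the third at the uphill end (-9.5 kcal/mol to +39.7 kcal/mol); this step's class, at -30.6 kcal/mol, stands in the middle third; for related steps textbooks know this direction, the more downhill the earlier the saddle point, as the Hammond postulate. A next step of this step's class has 4 points to allow for around the class's median: eight of ten or more of its steps keep within that; less far the more downhill that next step is. Oxidised sulfur needs a larger basis than def2-SVP. On the same geometries the more reliable ωB97M-V/def2-TZVP gives this step a barrier of 21.6 kcal/mol and a reaction energy of -24.3 kcal/mol. At ωB97M-V/def2-TZVP the median reaction energy for this step's class would be about -27 kcal/mol in place of -30.6 kcal/mol.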